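I begin with someone who has only the drawing. Seeing `[H]/[N:1]=[C:6](\C)[CH2:9][CH:4](NN)[CH3:3]>>C[C:6]([NH2:1])=[CH2:9].NN[CH:4]=[CH2:3]`, the forecaster thought of a retro-ene fragmentation.

I read the drawing myself. N1 is doubly bonded to C6. C6 carries a methyl group and C9. C9 is joined to C4. C4 carries the hydrazinyl group and C3. C3 is a methyl carbon, and H3 sits on it. I follow the bonds one at a time. N1-H3 forms. H3-C3 breaks. C9-C4 breaks. C4-C3 rises to a double bond. C6-C9 rises to a double bond. C6-N1 drops to a single bond. Two fragments leave: `C=C(C)N` and `C=CNN`.

Now the forecaster's reasoning. The forecaster pictured a cyclic array of six atoms: N1, C6, C9, C4, C3 and H3. It expected the imine nitrogen to be a decent acceptor for the hydrogen. The forecaster reasoned that the new nitrogen-hydrogen bond would partly pay for the lost carbon-hydrogen bond. The forecaster thought the hydrazinyl lone pair should stabilise the new alkene and weaken C9-C4. The forecaster judged that these effects should bring the barrier somewhat below the value for a purely hydrocarbon case. The forecaster argued that the step would trade a carbon-carbon single bond and a carbon-hydrogen bond for a nitrogen-hydrogen bond and one extra pi bond. That trade should cost energy, so the transition state should lie on the product side. The carbon-carbon bond should be stretched there, and the hydrogen should have moved clearly toward nitrogen. The forecaster concluded with a figure for the barrier and a distance for each of H3-C3 and C9-C4, and it expected a late transition state.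

I write that down and turn to the calculation, one question at a time.

How high is the climb? The level is ωB97M-V/def2-TZVP//B3LYP-D3(BJ)/def2-SVP in the gas phase and the energies are given in electronic energy, unless something else is named; a barrier is counted from the minimum at the reactant end of the path. The calculation gives a 52.3 kcal/mol barrier in electronic energy above the minimum at the reactant end of the path at ωB97M-V/def2-TZVP//B3LYP-D3(BJ)/def2-SVP in the gas phase. The blind forecast of 45.0 kcal/mol for the barrier in electronic energy above the minimum at the reactant end of the path at ωB97M-V/def2-TZVP//B3LYP-D3(BJ)/def2-SVP in the gas phase came out 7.3 kcal/mol too low.

Next I want the balance of the whole step. It carries a 14.3 kcal/mol reaction energy in electronic energy between the minima at the two ends of the path at ωB97M-V/def2-TZVP//B3LYP-D3(BJ)/def2-SVP in the gas phase.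

Now the motion across the top. The computed structure has a single imaginary frequency of 1285i cm-1. N1-H3 makes up 51% of the stretching of the three forming and breaking bonds in the imaginary mode, and H3-C3 makes up 48% of the stretching of the three forming and breaking bonds in the imaginary mode. C9-C4 makes up 1% of the stretching of the three forming and breaking bonds in the imaginary mode.

I take the carbon-hydrogen bond now. The computed path has H3-C3 at 1.10 Å at the reactant end of the path, and then H3-C3 at 1.31 Å at the transition state. The forecast of 1.40 Å for H3-C3 came out 0.09 Å too long, which counts as a hit.

On the nitrogen side I find N1-H3 at 1.37 Å, and then N1-H3 at 1.02 Å at the product end of the path.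

The carbon-carbon bond comes next. The optimised path runs from C9-C4 at 1.57 Å at the reactant end of the path to C9-C4 at 2.40 Å at the transition state. The forecast of 2.15 Å for C9-C4 came out 0.25 Å too short.

Lengths are done, and I move on to electrons. By bond order is meant the Wiberg bond order in the IAO basis, by charge the IAO charge, at B3LYP-D3(BJ)/def2-SVP. The three forming and breaking bonds show an N1-H3 bond order of 0.39 at the transition state, an H3-C3 bond order of 0.51 and a C9-C4 bond order of 0.30. The three bonds that change order show a C4-C3 bond order of 1.31, a C6-C9 bond order of 1.47 and a C6-N1 bond order of 1.42. The bond order of H3-C3 at the transition state, 0.51, is larger than that of C9-C4, 0.30.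

I check two atoms on their way through. The moving hydrogen goes from H3 with a charge of 0.14 e at the reactant end of the path to H3 with a charge of 0.20 e at the transition state. The methylene end goes from C9 with a charge of -0.28 e at the reactant end of the path to C9 with a charge of -0.40 e at the transition state.

How far has each bond come? N1-H3 stands at 45% of its change in bond order, and H3-C3 stands at 48% of its change in bond order. H3-C3 and N1-H3 are about equally far along at the transition state. C9-C4 stands at 68% of its change in bond order at the transition state. The path runs in one stage. On average the three forming and breaking bonds stand at 53% of their change in bond order at the transition state. The blind forecast that the transition state would be late does not hold: the transition state is central.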